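In `c1ccc([N-:7][N+:1]#[CH:6])cc1.CN(C)C(=O)[C:9]#[N:3]>>CN(C)C(=O)[c:9]1[n:7](-c2ccccc2)[n:1][cH:6][n:3]1` two bonds have to be made, C6-N3 and N7-C9, and no bond is lost outright. C6-N1 and N3-C9 are each drawn triple on the left and stand as bonds of the new ring on the right. The step drawn here, read from left to right, is a 1,3-dipolar cycloaddition of a nitrile imine to a cyano group. Partner A is `[CH:6]#[N+:1][N-:7]c1ccccc1`, which bears N1, C6 and N7, and partner B is `CN(C)C(=O)[C:9]#[N:3]`, which bears N3 and C9.

As a synthetic chemist I count a ring of five atoms in the product: N7, N1, C6, N3 and C9. The phenyl group sits on N7, the dimethylamide group sits on C9, and C6 carries a hydrogen. Three things are open before any energy comes up. Does the ring close in a single pass, or is there an intermediate on the way? Which of the two new bonds gets going first? And which partner hands electrons to the other?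

The path runs in one stage. As for the sequence, along the path C6-N3 changes before N7-C9.

Next, the saddle point itself. The optimised structure has C6-N3 at 2.09 Å and N7-C9 at 2.33 Å at the transition state. The finished ring has a C6-N3 distance of 1.36 Å at the product end of the path and an N7-C9 distance of 1.37 Å. One note on terms: by bond order is meant the Wiberg bond order in the IAO basis, by charge the IAO charge, at B3LYP-D3(BJ)/def2-SVP. How far has each new bond come? The transition state carries a C6-N3 bond order of 0.30 at the transition state and an N7-C9 bond order of 0.18. The two bonds drawn triple stand at a C6-N1 bond order of 2.13 and an N3-C9 bond order of 2.61. Across the two new bonds, the two forming bonds have made 18% of their change in bond order on average, and the saddle point is early. For how evenly the pair moves, the calculation has a synchronicity of 0.77 at the transition state.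

Back to the electrons. Partner A has given up 0.04 e of charge at the transition state, and partner B has taken up 0.04 e of charge at the transition state. On the orbital side, the gap from the HOMO of partner B to the LUMO of partner A at B3LYP-D3(BJ)/def2-SVP, 6.0 eV, is larger than the gap from the HOMO of partner A to the LUMO of partner B at B3LYP-D3(BJ)/def2-SVP, 4.4 eV.

Now for energies, the part I care about when planning a reaction. Here the level is ωB97M-V/def2-TZVP//B3LYP-D3(BJ)/def2-SVP in the gas phase, energies are told in electronic energy and a barrier is measured from the complex of the two partners, save where something else is named. What does it cost to bend each partner into the shape it has at the saddle point? The electronic distortion energy of partner B at B3LYP-D3(BJ)/def2-SVP in the gas phase, 1.8 kcal/mol, is smaller than that of partner A, 14.8 kcal/mol. Set against that cost stands an electronic interaction energy of -17.1 kcal/mol between the two distorted partners at the transition state at B3LYP-D3(BJ)/def2-SVP in the gas phase.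

How high is the climb from the complex? The calculation puts the step at an 11.8 kcal/mol barrier in electronic energy above the complex of the two partners at ωB97M-V/def2-TZVP//B3LYP-D3(BJ)/def2-SVP in the gas phase. Where does the step end? On the far side of the saddle point comes a reaction energy that comes to -76.0 kcal/mol in electronic energy between the minima at the two ends of the path at ωB97M-V/def2-TZVP//B3LYP-D3(BJ)/def2-SVP in the gas phase.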